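Take nothing on trust, and begin at the reactant end of the path, with the structures alone. The reaction as drawn is `C[S@:6]([CH2:2][C:7](Cl)=[CH2:8])=[N:5]C(=O)c1ccccc1Cl>>C[S:6][N:5](C(=O)c1ccccc1Cl)[CH2:8][C:7](Cl)=[CH2:2]`. The step drawn here, read from left to right, is a [2,3] rearrangement of an allyl sulfilimine to an N-allyl sulfenamide.

Read the left side atom by atom. S6 bears a methyl group, the methylene carbon C2 and a double bond to N5. N5 carries the acyl group with its chlorinated benzene ring. C2 is joined to C7, which holds a chlorine atom and a double bond to the methylene end C8. Now the right side. N5 is bonded to C8, to S6 and to the same acyl group, and S6 keeps its methyl group. C7 still holds its chlorine atom, and C2 has become the methylene end.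

Which bonds must change? C2-S6 breaks. C8-N5 forms. C8-C7 drops to a single bond, and C7-C2 rises to a double bond. The sulfur-nitrogen bond is drawn double on the left and single on the right.

A number deserves trust only once its terms are stated. The setting, unless another is named: electronic energy, B3LYP-D3(BJ)/def2-SVP, the gas phase, with a barrier measured from the minimum at the reactant end of the path. Bond orders are Wiberg bond orders in the IAO basis and charges are IAO charges.

How far is N5 from C8, and how long is C2-S6, at the opening point of the stretch? 2% of the way along the stretch of the path in which the bonds change, the electronic energy at B3LYP-D3(BJ)/def2-SVP in the gas phase lies 4.6 kcal/mol above the minimum at the reactant end of the path; C8-N5 measures 2.75 Å (bond order 0.04), C2-S6 measures 1.95 Å (0.78).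

Where does the transition state lie? 41% of the stretch of the path in which the bonds change lies before the transition state.

Look again at N5 and C8, and at C2 and S6. 41% of the way along the stretch of the path in which the bonds change, the electronic energy at B3LYP-D3(BJ)/def2-SVP in the gas phase lies 9.9 kcal/mol above the minimum at the reactant end of the path; C8-N5 measures 2.29 Å (bond order 0.26), C2-S6 measures 2.34 Å (0.46). The path goes on beyond the point at 41% of that stretch: the energy there is still 39.6 kcal/mol above the minimum at the product end of the path. The calculation finds a reaction energy of -29.7 kcal/mol between the minima at the two ends of the path, in electronic energy at B3LYP-D3(BJ)/def2-SVP in the gas phase.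

How high is the pass between the two ends? The step has to clear a barrier of 9.9 kcal/mol above the minimum at the reactant end of the path, in electronic energy at B3LYP-D3(BJ)/def2-SVP in the gas phase. Beside it stands a barrier of 19.0 kcal/mol above the minimum at the reactant end of the path, in electronic energy at ωB97M-V/def2-TZVP//B3LYP-D3(BJ)/def2-SVP in the gas phase.

Do C8-N5 and C2-S6 change together, or one after the other? Along the path C8-N5 lags behind C2-S6.

And judged by the bond orders, is this transition state early or late? Early or late is judged here by the bond orders: on average the two forming and breaking bonds have come 36% of their way at the transition state (early under 40%, late over 60%), which makes it early; the place on the way, in per cent of the stretch, is a second measure.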